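Student: What has to happen for `C[C:6]1=[C:3](c2ccccc2Cl)[CH2:9][N:1]=[N:5][CH2:4]1>>C[C:6]([C:3](c1ccccc1Cl)=[CH2:9])=[CH2:4].[N:1]#[N:5]` to go, and how much does the barrier depend on the level of theory?

Tutor: Let us start with the bonds, since everything else hangs on them. Two bonds break, C9-N1 and C4-N5. No new bond joins atoms that were apart; the remaining changes are changes of order among atoms already bonded. C9-C3 rises to a double bond, C6-C4 rises to a double bond, and N5-N1 rises to a triple bond, while C3-C6 drops to a single bond. Read the ring as drawn: it has six atoms, N1, N5, C4, C6, C3 and C9. C3 carries the chlorophenyl group and C6 carries the methyl group. The two nitrogen atoms leave as dinitrogen, and the four ring carbons remain as an open chain. As drawn, from left to right, this step is a retro-Diels-Alder loss of dinitrogen from a 3,6-dihydropyridazine to a diene.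

The saddle point and the minima on both sides were optimised at B3LYP-D3(BJ)/def2-SVP, and the other two levels are single points on those structures. Now your question can be put properly. How high is the barrier at the level of the optimisation? What number does M06-2X/6-311+G(d,p) give, and what number does ωB97X-D/def2-SVP give? How far does each stand from the first, and in which direction?

For what comes, the level is B3LYP-D3(BJ)/def2-SVP in the gas phase and the energies are given in electronic energy, unless something else is named; a barrier is counted from the reactant at its lowest located minimum. The reactant faces a barrier in electronic energy above the reactant at its lowest located minimum at B3LYP-D3(BJ)/def2-SVP in the gas phase that comes to 11.7 kcal/mol. The next single point brings a barrier in electronic energy above the reactant at its lowest located minimum at M06-2X/6-311+G(d,p)//B3LYP-D3(BJ)/def2-SVP in the gas phase that comes to 13.7 kcal/mol. The remaining single point brings a barrier in electronic energy above the reactant at its lowest located minimum at ωB97X-D/def2-SVP//B3LYP-D3(BJ)/def2-SVP in the gas phase that comes to 17.5 kcal/mol.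

Now take the whole step, from the ring to the open chain and dinitrogen. The calculation arrives at a -28.5 kcal/mol reaction energy in electronic energy between the separate, relaxed molecules of the two sides at B3LYP-D3(BJ)/def2-SVP in the gas phase. The next single point yields a -33.9 kcal/mol reaction energy in electronic energy between the separate, relaxed molecules of the two sides at M06-2X/6-311+G(d,p)//B3LYP-D3(BJ)/def2-SVP in the gas phase. The remaining one yields a -26.2 kcal/mol reaction energy in electronic energy between the separate, relaxed molecules of the two sides at ωB97X-D/def2-SVP//B3LYP-D3(BJ)/def2-SVP in the gas phase.

That leaves the gap between each single point and the level of the optimisation, taken in the same order. In electronic energy in the gas phase, the change from B3LYP-D3(BJ)/def2-SVP to M06-2X/6-311+G(d,p)//B3LYP-D3(BJ)/def2-SVP raises the barrier, counted from the reactant at its lowest located minimum, by 2.1 kcal/mol. Likewise, in electronic energy in the gas phase, the change from B3LYP-D3(BJ)/def2-SVP to ωB97X-D/def2-SVP//B3LYP-D3(BJ)/def2-SVP raises the barrier, counted from the reactant at its lowest located minimum, by 5.8 kcal/mol.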